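Question: in this step, which bonds change between the labelled atoms, and what does each reacting atom bear in the product?

In the reactant `C/[N:3]=[CH:7]/[O:6][C:8](=O)c1cccc([N+](=O)[O-])c1`, a methyl group sits on N3, a single hydrogen and O6 sit on C7, and C8 is a carbonyl carbon that carries a benzene ring with a nitro group meta to it. The product is `C[N:3]([CH:7]=[O:6])[C:8](=O)c1cccc([N+](=O)[O-])c1`. The step drawn here, read from left to right, is a Mumm rearrangement.

N3 has two neighbours in the reactant, the methyl carbon and C7, and its bond to C7 is drawn double. C7 is joined to O6 by a single bond, and O6 is joined to C8 by another single bond, which places O6 between C7 and C8. The reacting atoms form the open chain N3, C7, O6, C8, and its two ends, N3 and C8, are unbonded. None of these four atoms carries a formal charge as drawn; the formal charges of the molecule stand in the nitro group.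

Between these atoms, N3-C8 forms and O6-C8 breaks: the acyl carbon C8 exchanges O6 for N3 as its partner. In the same step, C7-O6 rises to a double bond and C7-N3 drops to a single bond.

New in the product is an imide unit: N3 stands between two carbonyl carbons, C7 and C8, and bears the methyl group as its third substituent. C7 now bears O6 as a carbonyl oxygen, along with its hydrogen.

Both barriers count from the reactant at its lowest located minimum, at B3LYP-D3(BJ)/def2-SVP in the gas phase, with geometries and harmonic frequencies of that level; in this class one molecule passes through the saddle point. Vibrations keep half a quantum each even at absolute zero: the zero-point energy; its change on the way to the saddle point goes into the barrier. This step's barrier is 22.2 kcal/mol in electronic energy and 21.3 kcal/mol with zero-point energy: a correction of -0.9 kcal/mol. 155 steps counted for the class: a median correction of -0.8 kcal/mol, four in five between -1.1 kcal/mol and -0.6 kcal/mol; this step's correction lies inside that range. With 0.8 kcal/mol taken off, the electronic barrier met the barrier with zero-point energy within 0.3 kcal/mol in at least four of five counted steps; the same serves for a further step of the class. Here: 21.4 kcal/mol with the median correction, 21.3 kcal/mol by the calculation: 0.1 kcal/mol apart, inside the margin.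

How often such an estimate holds was counted on some computed cases of the class; for further cases it may hold less often.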